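Begin with what the drawn structures show. In `N#C[C:2]([CH:3]=[CH2:7])=[CH2:1]` a cyano group sits on C2, the inner carbon that carries the methylene end C1; C3 and the other methylene end C7 carry hydrogens alone. In `C=C[CH:5]=[O:4]` the carbonyl carbon C5 bears a vinyl group and a hydrogen, and O4 is the carbonyl oxygen. The vinyl group takes no part in the bond changes.

Which bonds have to change to reach `C=C[C@H:5]1[CH2:1][C:2](C#N)=[CH:3][CH2:7][O:4]1`? C1-C5 forms and C7-O4 forms. C1-C2 drops to a single bond, C3-C7 drops to a single bond and C5-O4 drops to a single bond. C2-C3 rises to a double bond. In the product the cyano group stands on that double bond, and the vinyl group stands on C5, next to the ring oxygen.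

What does the saddle point look like? There the reacting atoms form a ring of six atoms, and the arrangement is exo. This structure and the minima on both sides were optimised at B3LYP-D3(BJ)/def2-SVP in the gas phase. Every other level named below is a single point on those structures.

How is the energy counted? One convention is fixed here: what follows is electronic energy at B3LYP-D3(BJ)/def2-SVP in the gas phase wherever nothing else is named, with each barrier counted from the separated molecules.

What does a change of level do to the barrier of this one step? Two other levels are at hand, and they are taken in turn. As for the one taken up now, going from B3LYP-D3(BJ)/def2-SVP to B3LYP/6-31G(d)//B3LYP-D3(BJ)/def2-SVP, in electronic energy in the gas phase, raises the barrier, counted from the separated molecules, by 6.1 kcal/mol.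

And for the remaining level? Here going from B3LYP-D3(BJ)/def2-SVP to ωB97X-D/6-311+G(d,p)//B3LYP-D3(BJ)/def2-SVP, in electronic energy in the gas phase, raises the barrier, counted from the separated molecules, by 6.1 kcal/mol.

How high, then, is the barrier at each of the three levels? In the same order of levels, keeping the structures of the saddle point and of the minima on both sides as B3LYP-D3(BJ)/def2-SVP gave them, the barrier in electronic energy above the separated molecules in the gas phase is 22.8 kcal/mol at B3LYP-D3(BJ)/def2-SVP, 29.0 kcal/mol at B3LYP/6-31G(d) and 28.9 kcal/mol at ωB97X-D/6-311+G(d,p).

What of the reaction energy, product against the two separate starting molecules? At the geometry's own level the calculation finds a reaction energy in electronic energy between the separate, relaxed molecules of the two sides at B3LYP-D3(BJ)/def2-SVP in the gas phase that comes to -25.0 kcal/mol. The second level yields a reaction energy in electronic energy between the separate, relaxed molecules of the two sides at B3LYP/6-31G(d)//B3LYP-D3(BJ)/def2-SVP in the gas phase that comes to -19.0 kcal/mol. For the third level the computed value is a reaction energy in electronic energy between the separate, relaxed molecules of the two sides at ωB97X-D/6-311+G(d,p)//B3LYP-D3(BJ)/def2-SVP in the gas phase that comes to -25.2 kcal/mol.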